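`C#C[N:4](C)[CH2:9][NH:5][CH:7]=C`

What is the barrier of the step below at two levels of theory on one set of geometries, where does it stand among the steps of its class, and what allowance does a next step of that class need? On the reacting atoms the drawing shows an ethynyl group and a methyl group on N4, one hydrogen on N5, and on C7, the inner carbon of a vinyl group, a bond to N5: `C#C[N:4](C)[CH2:9][NH:5][CH:7]=C>>[NH:5]=[CH2:9].C#C[N:4](C)[CH:7]=C`. In this step a carbon-nitrogen bond forms, two carbon-nitrogen bonds break and a carbon-nitrogen single bond becomes a double bond; the steps of its class, steps that start from one molecule, taken from a public data set and computed anew, all share this pattern of bonds between the same elements. The class takes in which changing bonds share an atom and leaves out all else in a structure; in size the members go up to 10 non-hydrogen atoms. The reactant is one open chain in which the methylene carbon C9 bridges the two nitrogens, N4 being a tertiary amine nitrogen and N5 a secondary one. It carries no formal charge. C9-N4 breaks and N5-C7 breaks, N4-C7 forms, and C9-N5 rises to a double bond. The vinyl group passes from N5 to N4 in the same step. At the transition state the reacting atoms N4, C9, N5 and C7 form a ring of four atoms. Two molecules result: methanimine, with two hydrogens on C9 and one on N5, and a tertiary enamine, in which N4 now bears the vinyl group through its new bond to C7. Electronic energies in the gas phase, barriers from the minimum at the reactant end of the path; both levels on geometries from B3LYP-D3(BJ)/def2-SVP. From B3LYP-D3(BJ)/def2-SVP to ωB97M-V/def2-TZVP this step's barrier goes from 88.1 kcal/mol to 83.5 kcal/mol: by -4.6 kcal/mol. Of its class 162 steps are computed alike: for them that move has a median of +0.1 kcal/mol, and eight of ten lie between -2.4 kcal/mol and +4.5 kcal/mol: this step lies under the lower end of that span. A small median move, +0.1 kcal/mol: the allowance is what to mind; take the barrier at B3LYP-D3(BJ)/def2-SVP of a next step computed alike and add the median of its class; the barrier at ωB97M-V/def2-TZVP should lie within 4.4 kcal/mol of that: eight of ten or more of the counted steps lay inside. On this step itself the barrier at B3LYP-D3(BJ)/def2-SVP lies 4.6 kcal/mol from the one at ωB97M-V/def2-TZVP; the median added brings it to 88.2 kcal/mol, 4.7 kcal/mol away: outside the allowance; here the barrier at B3LYP-D3(BJ)/def2-SVP taken as it is lies nearer than the sum. This step is itself among the 162 steps counted.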